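In `N#CC[N:7]=[N+:3]=[N-:4].C[C:2]#[C:6]Cc1ccccc1>>C[c:2]1[n:7](CC#N)[n:3][n:4][c:6]1Cc1ccccc1` two bonds have to be made, N7-C2 and N4-C6, and no bond is drawn as broken.

The step drawn here, read from left to right, is a 1,3-dipolar cycloaddition of an azide to an alkyne.

Take nothing on trust and read the atoms one by one. The azide `N#CC[N:7]=[N+:3]=[N-:4]` is a chain of three nitrogens, N7, N3 and N4, and N7 carries a methylene that bears the cyano group. As drawn, N3 has the formal positive charge and N4 the formal negative one. The alkyne `C[C:2]#[C:6]Cc1ccccc1` has its triple bond between C2 and C6; C2 carries a methyl group, C6 a benzyl group. Which end of the chain meets which end of the triple bond is fixed by the drawing: N7 goes to C2, N4 to C6.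

The product `C[c:2]1[c:6](Cc2ccccc2)[n:4][n:3][n:7]1CC#N` holds a five-membered ring of three nitrogens and two carbons. Check the placement: the methyl group stands on C2, next to N7, which keeps its cyanomethyl arm; the benzyl group stands on C6, next to N4. C2-C6 and N3-N4 are ring bonds there. The cyano group and the phenyl ring appear unchanged on both sides of the arrow.

What the drawing cannot tell is how high the climb goes and where along the way its top lies. Terms next: unless something else is named, barriers are counted from the complex of the two partners and given in electronic energy, in the gas phase, at B3LYP-D3(BJ)/def2-SVP. By bond order is meant the Wiberg bond order in the IAO basis, by charge the IAO charge.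

Two pairs of atoms carry the matter now. What distance separates N7 from C2, and N4 from C6, on the climb? 26% of the way along the stretch of the path in which the bonds change, the electronic energy at B3LYP-D3(BJ)/def2-SVP in the gas phase lies 19.1 kcal/mol above the complex of the two partners; N7-C2 measures 2.30 Å (bond order 0.21), N4-C6 measures 2.17 Å (0.28).

The summit still has to be located. Where does the transition state lie? The transition state is reached at 27% of the stretch of the path in which the bonds change.

And what does the summit cost? The calculation gives a barrier of 19.1 kcal/mol at B3LYP-D3(BJ)/def2-SVP in the gas phase, in electronic energy, above the complex of the two partners. Beside it stands a barrier of 23.2 kcal/mol at ωB97M-V/def2-TZVP//B3LYP-D3(BJ)/def2-SVP in the gas phase, in electronic energy, above the complex of the two partners.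

How far have N7-C2 and N4-C6 come at the transition state? Early or late is judged here by the bond orders: on average the two forming bonds have come 20% of their way at the transition state (early under 40%, late over 60%), which makes it early; the place on the way, in per cent of the stretch, is a second measure.

The other side of the path deserves the same scrutiny. What has become of N7-C2 and N4-C6 at the other edge of the stretch? 99% of the way along the stretch of the path in which the bonds change, the electronic energy at B3LYP-D3(BJ)/def2-SVP in the gas phase lies 49.7 kcal/mol below the complex of the two partners; N7-C2 measures 1.44 Å (bond order 1.16), N4-C6 measures 1.39 Å (1.26).

At 99% of that stretch the path is not yet at its end: the energy there lies 20.0 kcal/mol above the minimum at the product end of the path. The step as a whole carries a -69.7 kcal/mol reaction energy at B3LYP-D3(BJ)/def2-SVP in the gas phase, in electronic energy, between the minima at the two ends of the path.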